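Read from the drawing, `FC(F)(F)[C:5]#[N+:4][O-:9].COC(=O)[C:6](Br)=[CH2:8]>>COC(=O)[C@:6]1(Br)[C:5](C(F)(F)F)=[N:4][O:9][CH2:8]1` places a trifluoromethyl group on C5 of the first molecule, while a bromine atom and a methyl ester group share C6 of the second, whose other alkene carbon, C8, is a bare methylene end. The step drawn here, read from left to right, is a 1,3-dipolar cycloaddition of a nitrile oxide to an alkene. The nitrile oxide on the left is a linear chain of C5, N4 and O9, with a formal positive charge on N4 and a formal negative charge on O9. Its partner is an acrylate ester with bromine on the carbon that also bears the ester group. The right side holds one molecule with no formal charges, built on a five-membered ring of C6, C5, N4, O9 and C8. Two bonds are new in it: C5-C6 forms between the trifluoromethyl-bearing carbon and the bromine-bearing carbon, and O9-C8 forms between the oxygen and the methylene end. C5-N4, a triple bond on the left, is a double bond on the right, and C6-C8 drops to a single bond. C6 now carries bromine, the ester group, C5 and C8, four different substituents, and the product is drawn as one configuration at that centre. The comparison is of electronic energies in the gas phase; by reaction energy is meant the difference between the separate, relaxed molecules of the two sides; one set of geometries, optimised at B3LYP-D3(BJ)/def2-SVP, serves both levels. For this step the calculation gives a reaction energy of -37.9 kcal/mol at B3LYP/def2-SVP and of -45.8 kcal/mol at B3LYP-D3(BJ)/def2-SVP: a shift of -7.9 kcal/mol. For this class (1,539 counted steps), the median shift is -7.3 kcal/mol, with eight of ten between -8.8 kcal/mol and -5.9 kcal/mol; among those counted, this step lies inside that span. As to a further step of the class, the reaction energy at B3LYP-D3(BJ)/def2-SVP is estimated as the one at B3LYP/def2-SVP less 7.3 kcal/mol, give or take 1.5 kcal/mol, that span's farthest reach from its median; the margin tells how well the one level can stand in for the other in this class, not how accurate either is. For this step the rule yields -37.9 kcal/mol less 7.3 kcal/mol, that is -45.2 kcal/mol, where B3LYP-D3(BJ)/def2-SVP gives -45.8 kcal/mol, a gap of 0.6 kcal/mol, inside the margin.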